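`COC(=O)[C:6]1=[C:8](c2ccc(C#N)cc2)[CH2:2][C:3](=[O:7])[CH2:5]1`

What sits on and beside the reacting atoms? The carbonyl carbon C3 carries the oxygen O7 and has two methylene neighbours, C2 and C5. C2 is joined to C8, which bears the cyanophenyl group. C5 is joined to C6, which bears the ester group. C8 and C6 share the ring double bond. The reactant has a five-membered ring. The step as drawn is `COC(=O)[C:6]1=[C:8](c2ccc(C#N)cc2)[CH2:2][C:3](=[O:7])[CH2:5]1>>COC(=O)[C:6]([C:8](c1ccc(C#N)cc1)=[CH2:2])=[CH2:5].[C-:3]#[O+:7]`.

The step drawn here, read from left to right, is a cheletropic loss of carbon monoxide from a cyclic ketone to a diene.

Which bonds change? C2-C3 and C5-C3 break. C2-C8 rises to a double bond, C6-C5 rises to a double bond, and C8-C6 drops to a single bond. C3 leaves with O7 as carbon monoxide.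

What should the structures lead one to expect? The forecaster reasoned that two carbon-carbon single bonds must break before the new pi system has formed. It expected the ester and aryl groups to act only through conjugation with the developing diene. That conjugation should ease the barrier a little. For the balance of the reaction, the forecaster thought that the broken single bonds would roughly offset the new carbon monoxide triple bond and the conjugated diene. It expected the electronic energy to end uphill. The two substituents should add some stabilisation to the product.

How high is the barrier? Energies are given in electronic energy at ωB97M-V/def2-TZVP//B3LYP-D3(BJ)/def2-SVP in the gas phase, unless something else is named, and a barrier is counted from the reactant at its lowest located minimum. For this step the calculation finds a 55.8 kcal/mol barrier in electronic energy above the reactant at its lowest located minimum at ωB97M-V/def2-TZVP//B3LYP-D3(BJ)/def2-SVP in the gas phase. The blind forecast of 48.0 kcal/mol for the barrier in electronic energy above the reactant at its lowest located minimum at ωB97M-V/def2-TZVP//B3LYP-D3(BJ)/def2-SVP in the gas phase was 7.8 kcal/mol too low.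

What does the barrier become in the other kinds of energy? With zero-point energy included, the step has a 53.4 kcal/mol barrier in electronic energy with zero-point energy above the reactant at its lowest located minimum at ωB97M-V/def2-TZVP//B3LYP-D3(BJ)/def2-SVP in the gas phase. The enthalpy gives a 53.8 kcal/mol barrier in enthalpy above the reactant at its lowest located minimum at ωB97M-V/def2-TZVP//B3LYP-D3(BJ)/def2-SVP in the gas phase. The harmonic free energy gives a 52.9 kcal/mol barrier in free energy (harmonic, 1 atm) above the reactant at its lowest located minimum at ωB97M-V/def2-TZVP//B3LYP-D3(BJ)/def2-SVP in the gas phase. Treating the low modes after Grimme yields a 53.2 kcal/mol barrier in free energy (low modes after Grimme, 1 atm) above the reactant at its lowest located minimum at ωB97M-V/def2-TZVP//B3LYP-D3(BJ)/def2-SVP in the gas phase.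

What remains is the standard state. The standard state of a free energy names the fixed concentration at which a dissolved species is counted, in place of a fixed gas pressure. The switch of standard state brings a 52.9 kcal/mol barrier in free energy (harmonic, 1 M) above the reactant at its lowest located minimum at ωB97M-V/def2-TZVP//B3LYP-D3(BJ)/def2-SVP in the gas phase. Last in this line comes a 53.2 kcal/mol barrier in free energy (low modes after Grimme, 1 M) above the reactant at its lowest located minimum at ωB97M-V/def2-TZVP//B3LYP-D3(BJ)/def2-SVP in the gas phase.

Where does the step lead? The path closes with a reaction energy in electronic energy between the minima at the two ends of the path at ωB97M-V/def2-TZVP//B3LYP-D3(BJ)/def2-SVP in the gas phase that comes to 23.8 kcal/mol. Beside it stands a reaction energy in electronic energy between the minima at the two ends of the path at B3LYP-D3(BJ)/def2-SVP in the gas phase that comes to 29.4 kcal/mol. Next comes a reaction energy in electronic energy between the separate, relaxed molecules of the two sides at ωB97M-V/def2-TZVP//B3LYP-D3(BJ)/def2-SVP in the gas phase that comes to 25.6 kcal/mol. The blind forecast of 8.0 kcal/mol for the reaction energy in electronic energy between the separate, relaxed molecules of the two sides at ωB97M-V/def2-TZVP//B3LYP-D3(BJ)/def2-SVP in the gas phase was 17.6 kcal/mol too low.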